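The reactant `CC(=O)/C=C\C(N)O` carries an acetyl group at one end of a cis carbon-carbon double bond and a carbon bearing both an amino group and a hydroxyl group at the other. With labels it is `C[C:5](=O)/[CH:4]=[CH:9]\[CH:6](N)[OH:3]`. C5 is the carbonyl carbon of the acetyl group and is joined to the alkene carbon C4. C4 is doubly bonded to C9, and C9 is joined to C6, the carbon that holds the amino group and O3. O3 bears H3. Read round, H3, O3, C6, C9, C4 and C5 make a chain of six atoms whose two ends, H3 and C5, are not bonded in the reactant. The products are `N[CH:6]=[O:3]`, `C[CH:5]=O` and `[CH:4]#[CH:9]`. To reach them, C5-H3 forms, while O3-H3 breaks, C6-C9 breaks and C5-C4 breaks. C6-O3 rises to a double bond, and the C9-C4 link becomes the triple bond of the two-carbon fragment. At the transition state the reacting atoms form a ring of six atoms.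

From the structures alone, the forecaster reasoned that the cis alkene would bring H3 within reach of C5, so that a closed loop of shifting electron pairs should be available. It expected a single transition state with no intermediate, and therefore a path that would run in one stage. The forecaster argued that cutting two carbon-carbon single bonds at once and turning an alkene into an alkyne should be costly, and that a hydrogen shift to a carbonyl carbon should be a further handicap. The forecaster judged that three fragments made from one conjugated molecule should lie above it in energy, so the transition state was expected to be late. On the sequence, the forecaster thought that hydrogen motion would lead and heavy-atom cleavage would come afterwards. It reasoned that C5-C4 could let go only once H3 had arrived at C5, so that C5-H3 should change before C5-C4.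

Two conventions are needed for the walk along the path. For the energies, unless something else is named, an energy here is an electronic energy at B3LYP-D3(BJ)/def2-SVP in the gas phase, and a barrier is counted from the minimum at the reactant end of the path. For the bonding, the charges are IAO charges and the bond orders are of Wiberg's kind, in the IAO basis.

The place to start is the reactant end of the stretch, with an eye on the distance between H3 and C5 and on the bonds O3-H3, C6-C9 and C5-C4: 2% into the stretch of the path in which the bonds change, the electronic energy at B3LYP-D3(BJ)/def2-SVP in the gas phase stands at 25.6 kcal/mol above the minimum at the reactant end of the path; C5-H3 is 1.99 Å long (bond order 0.03), O3-H3 is 0.97 Å long (0.82), C6-C9 is 1.56 Å long (0.97), C5-C4 is 1.80 Å long (0.84).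

The next thing to look at is the top of the profile and the place of H3 between O3 and C5 there: 51% into that stretch the energy stands at 91.3 kcal/mol; C5-H3 is 1.24 Å long (bond order 0.56), O3-H3 is 1.42 Å long (0.25), C6-C9 is 1.91 Å long (0.51), C5-C4 is 2.20 Å long (0.25). This point is the saddle point itself, and its height is a 91.3 kcal/mol barrier in electronic energy above the minimum at the reactant end of the path at B3LYP-D3(BJ)/def2-SVP in the gas phase. A single-point energy on the same geometry yields a 98.9 kcal/mol barrier in electronic energy above the minimum at the reactant end of the path at ωB97M-V/def2-TZVP//B3LYP-D3(BJ)/def2-SVP in the gas phase.

As to that height, the blind forecast of 50.0 kcal/mol for the barrier in electronic energy above the minimum at the reactant end of the path at B3LYP-D3(BJ)/def2-SVP in the gas phase was 41.3 kcal/mol too low. The blind forecast that the transition state would be late holds: judged by how far the bond changes have come, the transition state is late. Concerning the number of stages, the forecast that the path would run in one stage holds: along the path the bonds change in one stage. On the sequence of the two bonds at C5: the forecast that C5-H3 would change before C5-C4 along the path has the numbers leaning against it: the bond orders put C5-C4 ahead, though not by enough on every measure for a firm call.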